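`CC(C)(C)[C@@H:5]1[CH2:4][O:1][C:7]1=O`

On C5 of `CC(C)(C)[C@@H:5]1[CH2:4][O:1][C:7]1=O` sit a tert-butyl group and one hydrogen. Next to C5 stand C4, a methylene carbon, and C7, a carbonyl carbon that carries the outer oxygen. O1 links C4 to C7. The ring of this lactone has four atoms.

Which bonds have to change? The reaction `CC(C)(C)[C@@H:5]1[CH2:4][O:1][C:7]1=O>>CC(C)(C)[CH:5]=[C:7]=O.[CH2:4]=[O:1]` breaks C5-C4 and breaks O1-C7. C5-C7 rises to a double bond, and C4-O1 rises to a double bond. The two fragments are the ketene `CC(C)(C)C=C=O`, which keeps the tert-butyl group, and formaldehyde, `C=O`.

Which of the two ring bonds should go first? The forecaster pictured the step as the reverse of a ketene-carbonyl cycloaddition. It assumed that the two bonds would stand at very different stages at the transition state. The forecaster reasoned that C5-C4 should loosen while O1-C7 stayed in place. That loosening should put negative charge on the carbonyl oxygen and positive charge on C4 beside the ring oxygen. The forecaster concluded that O1-C7 would give way once C7 had taken on its linear character.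

Where on the path should the transition state lie, and how many stages should there be? The forecaster argued that the reaction would be uphill because the two new pi bonds should be weaker than the sigma bonds lost. It reasoned that such a fragmentation should have a late transition state. The forecaster expected a single transition state with no intermediate, and it concluded that the path would run in one stage.

How hard should the cleavage be? The forecaster reasoned that loss of carbon dioxide would be the easier cleavage of this ring, and it concluded that this fragmentation would be the harder one.

Now the path itself, from the reactant end. One convention covers the energies: unless something else is named, an energy here is an electronic energy at B3LYP-D3(BJ)/def2-SVP in the gas phase, and a barrier is counted from the minimum at the reactant end of the path. Another covers the bonds: the charges are IAO charges and the bond orders are of Wiberg's kind, in the IAO basis.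

What do the two ring bonds look like partway up the climb? At 25% of the stretch of the path in which the bonds change the electronic energy at B3LYP-D3(BJ)/def2-SVP in the gas phase is 32.4 kcal/mol above the minimum at the reactant end of the path, with C5-C4 at 1.82 Å (bond order 0.86), O1-C7 at 1.42 Å (0.91).

Where does the transition state lie? The transition state lies at 64% of the stretch of the path in which the bonds change. Next come the two ring bonds at the saddle point: at 64% of the stretch of the path in which the bonds change the electronic energy at B3LYP-D3(BJ)/def2-SVP in the gas phase is 57.4 kcal/mol above the minimum at the reactant end of the path, with C5-C4 at 2.25 Å (bond order 0.35), O1-C7 at 1.88 Å (0.37). The blind forecast that the transition state would be late holds: judged by how far the bond changes have come, the transition state is late.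

Do the two ring bonds change together or one after the other? C5-C4 is half changed at 56% of the stretch of the path in which the bonds change, and O1-C7 is half changed at 55% of that stretch. O1-C7 and C5-C4 are about equally far along at the transition state. They are more nearly in step there than the forecaster assumed when it put them at very different stages. The blind forecast that C5-C4 would change before O1-C7 along the path stays open: the calculation does not settle it.

How many stages does the path have between the lactone and the two fragments? The forecast that the path would run in one stage holds: the path has a single stage.

How high is the top of the path? The calculation gives a 57.4 kcal/mol barrier in electronic energy above the minimum at the reactant end of the path at B3LYP-D3(BJ)/def2-SVP in the gas phase. Beside it stands a 61.2 kcal/mol barrier in electronic energy above the minimum at the reactant end of the path at ωB97M-V/def2-TZVP//B3LYP-D3(BJ)/def2-SVP in the gas phase. On the height of the climb, the blind forecast of 52.0 kcal/mol for the barrier in electronic energy above the minimum at the reactant end of the path at B3LYP-D3(BJ)/def2-SVP in the gas phase came out 5.4 kcal/mol too low.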